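Bonds to make and break, read from `c1ccc(-c2cc[c:5]([N+:9]#[C-:3])cc2)nc1>>c1ccc(-c2cc[c:5]([C:3]#[N:9])cc2)nc1`: C5-C3 forms and C5-N9 breaks. The step drawn here, read from left to right, is a rearrangement of an isocyanide to a nitrile. Notes for later, left side: the molecule is a benzene ring with two substituents para to each other. C5 is the ring carbon that carries the isocyano group, and that group is attached through N9. N9 bears a formal plus charge and has two neighbours, C5 and C3. C3 is the end atom of the group, triple-bonded to N9, with a formal minus charge and N9 as its one neighbour. The ring carbon para to C5 holds a pyridine ring, a six-membered ring with one nitrogen, attached through the pyridine carbon next to that nitrogen. Right side: the molecule is a benzonitrile with the same pyridine ring para to the cyano group. C5 now carries the cyano group through C3, which has two neighbours, C5 and N9. N9 is the end atom, triple-bonded to C3, with C3 as its one neighbour. Neither atom of the cyano group bears a formal charge. Electronic energies in the gas phase are used throughout; the two levels differ in how the energy is computed, not in the structures: the geometries are those of B3LYP-D3(BJ)/def2-SVP; a reaction energy is the difference between the reactant and the product, each at its lowest located minimum. This step's reaction energy reads -19.3 kcal/mol at B3LYP-D3(BJ)/def2-SVP and -19.7 kcal/mol at ωB97M-V/def2-TZVP: the reaction energy shifts by -0.4 kcal/mol. Among the 192 steps counted for this class, the median shift is -0.5 kcal/mol and eight of ten fall between -0.6 kcal/mol and -0.3 kcal/mol; this step, one of those counted, lies inside that span. On a further step of the class, its reaction energy at B3LYP-D3(BJ)/def2-SVP less 0.5 kcal/mol stands for the one at ωB97M-V/def2-TZVP, give or take 0.2 kcal/mol, as far as that span reaches from the median; that margin is on the change of level alone. Applied to this step, the rule turns -19.3 kcal/mol into -19.8 kcal/mol (less 0.5 kcal/mol); at ωB97M-V/def2-TZVP the calculation gives -19.7 kcal/mol; the two values lie 0.1 kcal/mol apart, inside the margin.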